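The ring of reacting atoms at the saddle point of `C[CH2:1][N:3](N)[C:5](O)=[O:8]>>C[CH2:1][O:8]/[C:5](O)=[N:3]/N` has four members: C1, N3, C5 and O8. The class of this step gathers steps that start from one molecule, drawn from two public data sets and recomputed at one level, in each of which, as here, a carbon-oxygen bond forms, a carbon-nitrogen bond breaks, a carbon-nitrogen single bond becomes a double bond and a carbon-oxygen double bond becomes a single bond. Of a structure only the changing bonds, and which of them have an atom in common, decide on membership; 10 non-hydrogen atoms is the largest member's size. Reactant and product are isomers, both neutral, each with seven non-hydrogen atoms. The reactant is a carbamic acid whose nitrogen N3 bears no hydrogen: its three bonds go to the methylene carbon C1 of an ethyl group, to an amino group and to the carboxyl carbon C5. C5 carries a hydroxyl group and the doubly bonded oxygen O8, which has no other neighbour. C1 carries two hydrogens and the methyl group of the ethyl chain, and it is a saturated carbon bonded to one heteroatom. At C1, C1-N3 breaks and C1-O8 forms, and the ethyl group exchanges its nitrogen for an oxygen. At C5, C5-N3 rises to a double bond and C5-O8 drops to a single bond. What is new in the product is an ethoxy group on C5 and a carbon-nitrogen double bond: C5 now bears the ethoxy oxygen O8, the hydroxyl group and N3, and N3 bears C5 and the amino group, with its ethyl group gone. Measured from the minimum at the reactant end of the path, the two barriers share one level, B3LYP-D3(BJ)/def2-SVP, which also gave geometries and harmonic frequencies; the gas counts as ideal, 1 atm, 298.15 K; in this class one molecule passes through the saddle point. From electronic to Gibbs free energy a barrier adds three changes: zero-point energy, thermal enthalpy, and entropy times minus the temperature. This step's barrier goes from 74.4 kcal/mol in electronic energy to 71.7 kcal/mol in free energy: by -2.7 kcal/mol. A lone molecule gives up neither its translation nor much of its rotation on the way up, so the entropy term stays small: -0.1 kcal/mol. 111 steps counted for the class: a median correction of -2.3 kcal/mol, four in five between -3.1 kcal/mol and -1.1 kcal/mol; this step's correction lies inside that range. On a further step of the class take 2.3 kcal/mol off the electronic barrier and keep a margin of 1.2 kcal/mol: that held in at least four of five counted steps. Here: 74.4 kcal/mol less 2.3 kcal/mol leaves 72.1 kcal/mol, against 71.7 kcal/mol computed: 0.4 kcal/mol apart, inside the margin.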